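The forecaster saw `c1coc([C:6]2=[CH:5][C@@H:4]3[CH:7]=[CH:1][C@H:2]2[CH2:8][CH2:9]3)c1>>c1coc(-[c:6]2[cH:2][cH:1][cH:7][cH:4][cH:5]2)c1.[CH2:8]=[CH2:9]` and thought of a cage casting off its saturated bridge.

As drawn, from left to right, this step is a retro-Diels-Alder loss of an alkene from a bicyclooctadiene to an arene.

What do the structures show? C2 and C4 are the bridgeheads of the reactant, and three bridges join them: C1-C7, a double bond; C5-C6, a double bond with the furyl ring on C6; and the saturated pair C8 and C9. C6 is bonded directly to C2. C2-C8 and C4-C9 are the two bonds that break, which leaves ethylene from C8 and C9 and a six-membered ring from the other six carbons.

How high should the climb be? The forecaster reasoned that two strong single bonds would have to stretch at once. It thought that only the developing stabilisation of the new ring would pay for that stretching before the transition state. It expected the furyl group on C6 to ease the climb slightly through conjugation with the developing diene.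

Where should the stretching go furthest? The forecaster reasoned that C2 stood next to the furyl-bearing carbon C6. It concluded, probably mistakenly, that loss of C8 from C2 would be better stabilised than loss of C9 from C4; in fact it is cleavage at C4 that gains conjugation with the furyl group, through C5-C6. On the forecaster's reasoning, C2-C8 should then be the longer of the two bonds at the transition state.

And what should the transition state look like? The forecaster thought the step strongly exothermic, and it reasoned that the transition state would therefore resemble the reactant. It judged the transition state to be early, with the ethylene fragment still clearly bonded.

How high is the climb in the calculation? Here the level is ωB97M-V/def2-TZVP//B3LYP-D3(BJ)/def2-SVP in the gas phase, energies are told in electronic energy and a barrier is measured from the minimum at the reactant end of the path, save where something else is named. The calculation arrives at a 35.4 kcal/mol barrier above the minimum at the reactant end of the path, in electronic energy at ωB97M-V/def2-TZVP//B3LYP-D3(BJ)/def2-SVP in the gas phase. The blind forecast of 38.0 kcal/mol for the barrier in electronic energy above the minimum at the reactant end of the path at ωB97M-V/def2-TZVP//B3LYP-D3(BJ)/def2-SVP in the gas phase was 2.6 kcal/mol too high.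

What does the whole step yield in energy? The computed answer is a reaction energy that comes to -1.7 kcal/mol between the minima at the two ends of the path, in electronic energy at ωB97M-V/def2-TZVP//B3LYP-D3(BJ)/def2-SVP in the gas phase. At this level, the product end lies higher in energy than the forecast of a strongly exothermic step would put it.

What happens to the two breaking bonds? The path opens with a C2-C8 distance of 1.57 Å at the reactant end of the path and a C4-C9 distance of 1.57 Å. Then comes a C2-C8 distance of 2.07 Å at the transition state. The forecast of 2.25 Å for C2-C8 was 0.18 Å too long. The other breaking bond shows a C4-C9 distance of 2.13 Å. The forecast of 2.15 Å for C4-C9 was 0.02 Å too long, which counts as a hit. C4-C9 at the transition state, 2.13 Å, is longer than C2-C8, 2.07 Å. The forecast that C2-C8 would be the longer bond does not hold. The motion over the top appears as a single imaginary frequency of 561i cm-1. Of the stretching of the two breaking bonds in the imaginary mode, C2-C8 makes up 54%.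

What do the bonds of the skeleton look like at this point? By bond order is meant the Wiberg bond order in the IAO basis, by charge the IAO charge, at B3LYP-D3(BJ)/def2-SVP. The two breaking bonds show C2-C8 with a bond order of 0.49 at the transition state and C4-C9 with a bond order of 0.46. The departing pair has C9-C8 with a bond order of 1.42. The two drawn double bonds show C1-C7 with a bond order of 1.67 and C5-C6 with a bond order of 1.56. Around C2 the ring shows C2-C1 with a bond order of 1.21 and C2-C6 with a bond order of 1.16. Around C4 it shows C7-C4 with a bond order of 1.20 and C4-C5 with a bond order of 1.23.

Does charge move in the ethylene fragment? C9 carries -0.23 e on C9 at the reactant end of the path, then -0.28 e on C9 at the transition state. C8 carries -0.23 e on C8 at the reactant end of the path, then -0.27 e on C8 at the transition state.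

How far along is the step at this point? C2-C8 stands at 49% of its change in bond order, and C4-C9 stands at 52% of its change in bond order. The two breaking bonds have made 50% of their change in bond order on average. The step has a synchronicity of 0.97 at the transition state. At the transition state, C4-C9 and C2-C8 are about equally far along, and along the path the bonds change in one stage. The blind forecast that the transition state would be early does not hold: this is a central transition state.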